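`C[C:2](=[O:8])[C:10](c1ccncc1)=[C:1]=[O:4].C[C:6]#[C:3]C`

Groups on and next to the reacting atoms, as drawn: a methyl group on C2, a pyridine ring on C10, and one methyl group each on C6 and C3, in `C[C:2](=[O:8])[C:10](c1ccncc1)=[C:1]=[O:4].C[C:6]#[C:3]C>>C[c:2]1[o:8][c:6](C)[c:3](C)[c:1](=[O:4])[c:10]1-c1ccncc1`.

As drawn, from left to right, this step is a [4+2] cycloaddition of an alpha-oxoketene with an alkyne to a 4H-pyran-4-one.

Take the left-hand molecule, `C[C:2](=[O:8])[C:10](=[C:1]=[O:4])c1ccncc1`. C2 bears its methyl group and a double bond to O8, which makes that end an acetyl group. C2 is joined by a single bond to C10. C10 holds the pyridine ring through the ring carbon opposite the ring nitrogen, and it has a double bond to C1. C1 in turn has a double bond to O4, and those two cumulated double bonds are the ketene unit. C1 bears nothing beyond C10 and O4. Read along the chain, O8, C2, C10 and C1 are the four atoms that the alkyne has to bridge.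

The partner, `C[C:6]#[C:3]C`, is a symmetric alkyne. C6 and C3 share the triple bond, and each carries a methyl group and no hydrogen.

Two bonds form between the molecules. O8-C6 is a new bond from the acetyl oxygen to one alkyne carbon. C1-C3 is a new bond from the central ketene carbon to the other alkyne carbon. Within the chain, O8-C2 drops to a single bond, C2-C10 rises to a double bond and C10-C1 drops to a single bond. C6-C3 goes from a triple bond to a double bond as drawn.

What is new in `C[c:6]1[o:8][c:2](C)[c:10](-c2ccncc2)[c:1](=[O:4])[c:3]1C` is a six-membered ring of O8, C2, C10, C1, C3 and C6, with O8 as its one ring oxygen and O4 as a carbonyl oxygen on C1 outside the ring; C2, C3 and C6 keep their methyl groups and C10 its pyridine ring.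

Both barriers count from the separated molecules, at B3LYP-D3(BJ)/def2-SVP, with geometries and harmonic frequencies of that level, as ideal gases at 298.15 K and 1 atm each; in this class two molecules meet at the saddle point.

Added here are the changes in zero-point energy and thermal enthalpy and the entropy term, which is minus the temperature times the change in entropy.

The barrier goes from 15.1 kcal/mol in electronic energy to 29.8 kcal/mol in free energy: by +14.7 kcal/mol.

The entropy term alone comes to +14.3 kcal/mol: at the saddle point two molecules move as one unit, and free motion has turned into vibration.

In the 239 reactions counted for this class the median correction is +12.7 kcal/mol, four in five from +11.4 kcal/mol to +13.9 kcal/mol; here it lies over that range.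

Among these reactions a correction of +12.7 kcal/mol brought the electronic barrier to the one in free energy, within a margin of 1.3 kcal/mol, in at least four cases in five.

15.1 kcal/mol plus 12.7 kcal/mol makes 27.8 kcal/mol; computed: 29.8 kcal/mol; the gap, 2.0 kcal/mol, lies outside the margin.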